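In `Cl[C:8]1=[CH:6]C[CH:7]=[CH:4]1.Fc1ccc([CH:3]=[O:2])cc1>>Fc1ccc([C@H:3]2[C@H:7]3C[C@H:6]([C:8](Cl)=[CH:4]3)[O:2]2)cc1`, which molecule gives up electrons on the way to the bridged product? As drawn, from left to right, this step is a hetero-Diels-Alder reaction of a diene with a heterodienophile. Partner A is `Cl[C:8]1=[CH:6]C[CH:7]=[CH:4]1`, which bears C4, C6, C7 and C8, and partner B is `[O:2]=[CH:3]c1ccc(F)cc1`, which bears O2 and C3.

In partner A, C8 carries the chlorine and is double-bonded to C6, C7 is double-bonded to C4, a single bond joins C4 to C8, and a methylene group links C6 with C7. In partner B, C3 carries the para-fluorophenyl ring and is double-bonded to O2. Two bonds form, C7-C3 and C6-O2, and they close a six-membered ring of C3, C7, C4, C8, C6 and O2 in the product, with the methylene group as a bridge between C6 and C7. C8-C6, C7-C4 and C3-O2 each drop to a single bond, and C4-C8 rises to a double bond. The chlorine stays on C8. The two ends of the diene differ: C6 stands next to the chlorine-bearing C8, whereas C7 stands next to C4, which carries hydrogen. Does this difference show at the saddle point? How far has each new bond come there, and where on the path does that point lie?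

By bond order is meant the Wiberg bond order in the IAO basis, by charge the IAO charge, at B3LYP-D3(BJ)/def2-SVP. The optimised saddle point, with a single imaginary frequency of 574i cm-1, has the reacting atoms in a ring of six atoms and is exo. Its forming bonds show lengths of 2.03 Å for C7-C3 and 1.96 Å for C6-O2 at the transition state. Against these stand a C7-C3 distance of 1.58 Å at the product end of the path and a C6-O2 distance of 1.45 Å. The saddle point has C7-C3 with a bond order of 0.49 at the transition state and C6-O2 with a bond order of 0.42. C7-C3 has covered 52% of the way to its product bond order, and C6-O2 has covered 45% of the way to its product bond order. The two forming bonds have made 49% of their change in bond order on average, with a synchronicity of 0.93 at the transition state. Among the remaining bonds of the diene ring, the saddle point has C4-C8 with a bond order of 1.46 at the transition state, C7-C4 with a bond order of 1.32 and C8-C6 with a bond order of 1.31. This is a central transition state, and the path runs in one stage.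

Now the flow of electrons between the two molecules. Partner A has given up 0.25 e of charge at the transition state, and partner B has taken up 0.25 e of charge at the transition state.

How high is the climb to this saddle point? Here the level is ωB97M-V/def2-TZVP//B3LYP-D3(BJ)/def2-SVP in the gas phase, energies are told in electronic energy with zero-point energy and a barrier is measured from the separated molecules, save where something else is named. The calculation gives a 25.2 kcal/mol barrier at ωB97M-V/def2-TZVP//B3LYP-D3(BJ)/def2-SVP in the gas phase, in electronic energy with zero-point energy, above the separated molecules. What does it cost to bend each partner into shape, and what does the contact between them return? The 25.7 kcal/mol of electronic energy to distort partner A, the 15.3 kcal/mol of electronic energy to distort partner B and the electronic interaction energy of -20.7 kcal/mol between them add up to the barrier of 20.3 kcal/mol in electronic energy above the separated molecules at B3LYP-D3(BJ)/def2-SVP in the gas phase. Which pair of frontier orbitals stands closer? The gap from the HOMO of partner A to the LUMO of partner B at B3LYP-D3(BJ)/def2-SVP, 4.2 eV, is smaller than the gap from the HOMO of partner B to the LUMO of partner A at B3LYP-D3(BJ)/def2-SVP, 6.3 eV.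

Where does the step end, once both new bonds are complete? The step closes with a -4.0 kcal/mol reaction energy at ωB97M-V/def2-TZVP//B3LYP-D3(BJ)/def2-SVP in the gas phase, in electronic energy with zero-point energy, between the separate, relaxed molecules of the two sides.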